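A: Start with the bonds. In `C=[CH:7][NH:6][C:2](C)(C)[NH2:5]` a new bond N5-C7 forms. The bond N6-C7 breaks, and so does C2-N5.

B: What remains once those are done?

A: Two molecules: `C[C:2](C)=[NH:6]` and `C=[CH:7][NH2:5]`. C2 keeps its two methyl groups and keeps N6. C2-N6 rises to a double bond. C7 keeps its vinyl partner and now carries N5 where N6 was.

B: Let me trace the connectivity. C7 is bonded to N6, N6 to C2, C2 to N5. The new bond joins N5 back to C7. That closes a loop.

A: Yes, the reacting atoms form a ring of four at the transition state: C2, N5, C7 and N6. In effect the vinyl group passes from one nitrogen to the other while the carbon between them lets one nitrogen go.

B: Then my questions. Where do the atoms stand at the reactant end of the stretch in which the bonds change? How high is the barrier? Where along that stretch does the saddle point come? And which of the three bonds has come how far when the others move?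

A: Two conventions before any number. On the bonds, the bond orders are of Wiberg's kind, in the IAO basis. On the energies, what follows is electronic energy at B3LYP-D3(BJ)/def2-SVP in the gas phase wherever nothing else is named, with each barrier counted from the minimum at the reactant end of the path.

B: Good. Now the reactant end. Look at the gap between N5 and C7, and at the two bonds that are to be given up.

A: In the calculation, 1% into the stretch of the path in which the bonds change, the electronic energy at B3LYP-D3(BJ)/def2-SVP in the gas phase stands at 24.7 kcal/mol above the minimum at the reactant end of the path; N5-C7 is 2.18 Å long (bond order 0.08), N6-C7 is 1.45 Å long (1.04), C2-N5 is 1.45 Å long (1.00).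

B: Next the top of the path. How high is it?

A: The optimised saddle point gives a barrier in electronic energy above the minimum at the reactant end of the path at B3LYP-D3(BJ)/def2-SVP in the gas phase that comes to 70.8 kcal/mol. A second treatment on the same geometry yields a barrier in electronic energy above the minimum at the reactant end of the path at ωB97M-V/def2-TZVP//B3LYP-D3(BJ)/def2-SVP in the gas phase that comes to 69.4 kcal/mol.

B: And its position on the stretch?

A: By the computed path, the transition state comes at 48% of the stretch of the path in which the bonds change. Also, judged by how far the bond changes have come, the transition state is central.

B: How do the three bonds compare at that point?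

A: There, at the transition state, N6-C7 is less advanced than N5-C7, and N6-C7 is further along than C2-N5 at the transition state.

B: That is one point only. What of the whole path? Does the reaction stop anywhere between?

A: As for its shape, along the path the bonds change in one stage. On the sequence, along the path C2-N5 lags behind N5-C7.

B: Can you put marks on that sequence?

A: For the new bond, N5-C7 is half changed at 33% of the stretch of the path in which the bonds change. For the bond from C2, C2-N5 is half changed at 65% of that stretch.

B: Then the product end. I want to see the distance of N6 from C7, the distance of N5 from C2, and what the new bond has become.

A: At the far end, 99% into the stretch of the path in which the bonds change, the electronic energy at B3LYP-D3(BJ)/def2-SVP in the gas phase stands at 29.1 kcal/mol above the minimum at the reactant end of the path; N5-C7 is 1.41 Å long (bond order 1.09), N6-C7 is 2.47 Å long (0.03), C2-N5 is 2.26 Å long (0.08).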